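In `C1COC([C:7](/[CH:3]=[CH:5]\[CH:6]=[CH2:1])=[CH2:9])O1>>C1COC([C:7]2=[CH:3][CH:5]=[CH:6][CH2:1][CH2:9]2)O1`, C1-C9 forms between the two methylene ends of the chain and no bond breaks outright, while C7-C9, C5-C3 and C1-C6 each drop to a single bond and C3-C7 and C6-C5 each rise to a double bond. The reactant is an open chain of six carbons, running C9, C7, C3, C5, C6, C1, in which double and single bonds alternate. The central double bond between C5 and C3 is drawn cis, with C7 and C6 on the same side of it. The chain carries one substituent, a dioxolane ring of five atoms, two oxygens and three carbons, attached through the carbon that lies between its oxygens. That group stands on C7, directly next to the methylene end C9; C3, C5 and C6 each bear one hydrogen, and C1 and C9 two. The product is a cyclohexadiene, a carbon ring of six atoms. In it, C1 and C9 are neighbouring methylene groups, each bonded to two carbons and two hydrogens, and the dioxolane ring stands on a carbon of the diene. We have computed 39 reactions of this reaction's class ourselves and counted them into a card (the numbers of one class's reactions, counted together); as drawn, each of them is a 6 pi electrocyclic ring closure; without exception they start from a 2-substituted hexatriene. The level is ωB97M-V/def2-TZVP//B3LYP-D3(BJ)/def2-SVP in the gas phase, the energies are electronic, and a barrier counts from the minimum at the reactant end of the path. 23.0 kcal/mol is the card's median barrier, and 21.2 kcal/mol to 24.3 kcal/mol holds eight of ten of its barriers. With each member left out in turn, the median of the others misses its barrier by 1.0 kcal/mol on the mean and comes within two kcal/mol for 92% of them. Without this reaction in the count the card's median, its estimate, is 22.9 kcal/mol. The calculation on this reaction itself puts the barrier at 24.0 kcal/mol. Held against the range that eight in ten of the card's barriers fill, this barrier lies inside it. At 1.1 kcal/mol too low, the estimate's miss is about as large as the card's mean error of 1.0 kcal/mol. At the saddle point, eight of ten of the card's reactions show C1-C9 at 2.27 Å to 2.29 Å; estimate 2.28 Å, calculation 2.27 Å.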